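What sits on the reacting atoms? In the diazo compound `CC[C:5](C)=[N+:6]=[N-:1]` the carbon C5 carries a methyl and an ethyl group and is joined to N6, and N1 stands at the end of the chain with no substituent. In the alkyne `[CH:8]#[C:7]CC#N` the terminal carbon C8 bears a hydrogen, and the internal carbon C7 bears a methylene group, which in turn carries the cyano group. Drawn with labels, the step is `CC[C:5](C)=[N+:6]=[N-:1].N#CC[C:7]#[CH:8]>>CC[C@:5]1(C)[N:6]=[N:1][CH:8]=[C:7]1CC#N`.

The step drawn here, read from left to right, is a 1,3-dipolar cycloaddition of a diazo compound to an alkyne.

The drawing asks for two new bonds: C5-C7 forms and N1-C8 forms. The product ring holds C5, N6, N1, C8 and C7, and C5 keeps both of its alkyl groups.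

What could be said from this alone? The forecaster reasoned that the diazo compound would donate into the alkyne. It thought the remote cyano group would activate the alkyne only mildly. The two alkyl groups on C5 should push the barrier upward. The forecaster judged that trading two pi bonds for two sigma bonds would make the reaction energy strongly negative. It expected this product ring to give back part of that gain.

Before a barrier means anything, two things have to be settled: which energy, and counted from where. Unless something else is named, an energy here is an electronic energy at ωB97M-V/def2-TZVP on geometries from B3LYP-D3(BJ)/def2-SVP in the gas phase and a barrier is counted from the separated molecules.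

How high, then, is the saddle point? The calculation finds a barrier of 11.6 kcal/mol in electronic energy above the separated molecules at ωB97M-V/def2-TZVP//B3LYP-D3(BJ)/def2-SVP in the gas phase. The blind forecast of 15.0 kcal/mol for the barrier in electronic energy above the separated molecules at ωB97M-V/def2-TZVP//B3LYP-D3(BJ)/def2-SVP in the gas phase lies 3.4 kcal/mol over the calculated value.

But is a bare electronic energy the quantity to quote? Zero-point energy gives a barrier of 12.8 kcal/mol in electronic energy with zero-point energy above the separated molecules at ωB97M-V/def2-TZVP//B3LYP-D3(BJ)/def2-SVP in the gas phase. With enthalpy the figure is a barrier of 12.2 kcal/mol in enthalpy above the separated molecules at ωB97M-V/def2-TZVP//B3LYP-D3(BJ)/def2-SVP in the gas phase. Free energy needs further choices, and the harmonic treatment comes to a barrier of 25.2 kcal/mol in free energy (harmonic, 1 atm) above the separated molecules at ωB97M-V/def2-TZVP//B3LYP-D3(BJ)/def2-SVP in the gas phase. Treating the low modes after Grimme yields a barrier of 26.0 kcal/mol in free energy (low modes after Grimme, 1 atm) above the separated molecules at ωB97M-V/def2-TZVP//B3LYP-D3(BJ)/def2-SVP in the gas phase.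

One choice remains. The standard state of a free energy for dissolved molecules is a concentration of a mole per litre, which takes the place of a reference at fixed pressure. On that footing the harmonic treatment stands at a barrier of 23.4 kcal/mol in free energy (harmonic, 1 M) above the separated molecules at ωB97M-V/def2-TZVP//B3LYP-D3(BJ)/def2-SVP in the gas phase. The Grimme treatment arrives at a barrier of 24.1 kcal/mol in free energy (low modes after Grimme, 1 M) above the separated molecules at ωB97M-V/def2-TZVP//B3LYP-D3(BJ)/def2-SVP in the gas phase.

Must the count begin at the separated molecules? The two partners also form a complex, and that zero carries a barrier of 16.4 kcal/mol in electronic energy above the complex of the two partners at ωB97M-V/def2-TZVP//B3LYP-D3(BJ)/def2-SVP in the gas phase. The same zero, for the Grimme treatment, carries a barrier of 18.0 kcal/mol in free energy (low modes after Grimme, 1 M) above the complex of the two partners at ωB97M-V/def2-TZVP//B3LYP-D3(BJ)/def2-SVP in the gas phase. How reliable is the distance between the two zeros? Counted from the complex of the two partners the barrier in electronic energy at B3LYP-D3(BJ)/def2-SVP in the gas phase is 6.9 kcal/mol higher than counted from the separated molecules. Keep basis-set superposition in mind: with a double-zeta basis, partners that sit close use each other's basis functions, so the complex and the saddle point both come out a few kcal/mol too low relative to the separated molecules.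

Where does the step lead? The step has a -62.8 kcal/mol reaction energy in electronic energy between the separate, relaxed molecules of the two sides at ωB97M-V/def2-TZVP//B3LYP-D3(BJ)/def2-SVP in the gas phase. The blind forecast of -41.0 kcal/mol for the reaction energy in electronic energy between the separate, relaxed molecules of the two sides at ωB97M-V/def2-TZVP//B3LYP-D3(BJ)/def2-SVP in the gas phase lies 21.8 kcal/mol over the calculated value. The path has a -56.4 kcal/mol reaction energy in electronic energy between the minima at the two ends of the path at ωB97M-V/def2-TZVP//B3LYP-D3(BJ)/def2-SVP in the gas phase. The same minima have a -51.3 kcal/mol reaction energy in electronic energy between the minima at the two ends of the path at B3LYP-D3(BJ)/def2-SVP in the gas phase.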